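On the left of `CC(C)/[CH:6]=[S+:3]/[O-:4].C1COC([C:8]#[CH:7])O1>>CC(C)[C@H:6]1[S:3][O:4][C:8](C2OCCO2)=[CH:7]1` an isopropyl group sits on C6, next to the sulfur S3, and one hydrogen completes that carbon. On the other partner, C7 is the open end of the alkyne and bears one hydrogen, while C8 bears a cyclic acetal carbon, the one carbon on the left with two oxygen atoms on it.

As drawn, from left to right, this step is a 1,3-dipolar cycloaddition of a sulfine (a thiocarbonyl oxide) to an alkyne.

The reacting part of the sulfine is a chain of three atoms: C6 is double-bonded to S3, and S3 is single-bonded to O4. As drawn, S3 carries a formal plus charge and O4 a formal minus charge, while C6 carries none. In the alkyne, a triple bond joins C7 and C8. The acetal ring has five members, three carbons and two oxygens, and none of its bonds changes in this step.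

Two bonds form. C6-C7 is a new bond, and it ties the isopropyl-bearing carbon of the sulfine to the hydrogen-bearing end of the alkyne. O4-C8 is the other new bond, and it ties the oxygen end of the sulfine to the acetal-bearing end of the alkyne. The C6-S3 bond drops to a single bond, and the C7-C8 bond drops to a double bond.

The product has a new five-membered ring of C6, S3, O4, C8 and C7, and its formal charges are gone. C6 now bears four different groups and is drawn with one configuration, and C8 now bears O4.

Gas phase, electronic energies, barriers from the complex of the two partners; the geometries come from B3LYP-D3(BJ)/def2-SVP. 17.7 kcal/mol at B3LYP-D3(BJ)/def2-SVP, 24.5 kcal/mol at ωB97M-V/def2-TZVP: this step's barrier moves by +6.8 kcal/mol between the two. For that change the class's median is +6.8 kcal/mol over 46 steps computed alike; eight of ten lie between +5.6 kcal/mol and +7.6 kcal/mol; this step lies inside that span. Add the class's median to a barrier at B3LYP-D3(BJ)/def2-SVP: in eight of ten or more of these steps the sum lay within 1.2 kcal/mol of the barrier at ωB97M-V/def2-TZVP; on a next step of the class allow for as much. For this step the sum is 24.5 kcal/mol and the barrier at ωB97M-V/def2-TZVP 24.5 kcal/mol: 0.0 kcal/mol apart, within the allowance; without the median added the miss is 6.8 kcal/mol; this step is itself among the 46 steps counted.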